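Student: How close can somebody get to the transition state of this cycloaddition from the drawn structures alone?

Let us begin with what the forecaster had in front of it. It saw the two reactants, the product, the list of bonds that change, and the kind of energy that was asked for. It saw no energy, no distance and no bond order from the calculation. The whole step is `o1[cH:3][cH:1][cH:4][cH:5]1.CC(=O)[C:6](C)=[CH2:2]>>CC(=O)[C@@:6]1(C)[C@H:5]2O[C@H:3]([CH:1]=[CH:4]2)[CH2:2]1`. To fix the names, partner A is `[cH:4]1[cH:1][cH:3]o[cH:5]1`, which bears C1, C3, C4 and C5, and partner B is `[CH2:2]=[C:6](C)C(C)=O`, which bears C2 and C6. As drawn, partner A is a five-membered ring with one oxygen, and C3 and C5 are the two carbons next to that oxygen. In partner B, C2 is the methylene end of the double bond. C6 is the other end, and it carries a methyl group and an acetyl group. C3-C2 forms and C5-C6 forms, and the oxygen ends up as a bridge in a bicyclic product. At the saddle point the reacting atoms form a ring of six atoms, and the path treated is the exo one, with the acetyl carbonyl group s-cis to the reacting double bond of partner B.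

Now the reasoning. The forecaster reasoned that the acetyl group would make C2 the end of partner B that pulls hardest on the electrons of partner A. It expected C3-C2 to be the shorter of the two new bonds at the transition state. The forecaster thought that C6 would be harder to reach, since it carries two groups and ends up with four carbon neighbours. It expected C5-C6 to be considerably longer. For the barrier, the forecaster argued that partner A would give up the special stability of its ring. It also thought that the methyl group on C6 would make partner B less reactive, so it expected a fairly high climb. With both bonds only partly made and one of them trailing, the forecaster concluded that the transition state should be central.

Then the calculation, one item at a time, beginning with geometry. For the bond to the methylene end, the optimised saddle point has a C3-C2 distance of 1.90 Å at the transition state. The forecast of 2.15 Å for C3-C2 was 0.25 Å too long. The other new bond comes out as a C5-C6 distance of 2.46 Å. On that distance, the forecast of 2.50 Å for C5-C6 was 0.04 Å too long, which counts as a hit.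

Distances tell only part of how much bonding is present, and bond orders tell the rest. A word on definitions: bond orders are Wiberg bond orders in the IAO basis and charges are IAO charges, at B3LYP-D3(BJ)/def2-SVP. By this measure, the bond order of C5-C6 at the transition state, 0.26, is smaller than that of C3-C2, 0.57. Set against the product values, C3-C2 has covered 59% of the way to its product bond order at the transition state, while C5-C6 has covered 29% of the way to its product bond order. For the pair, the two forming bonds have made 44% of their change in bond order on average. This brings us to where the saddle point lies on the path: the blind forecast that the transition state would be central holds: the saddle point is central.

Charge also moves between the two molecules, and in the computed structure partner A has given up 0.16 e of charge at the transition state.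

What remains is the height of the climb. The convention comes in here: what follows is electronic energy at M06-2X/def2-TZVP on geometries from B3LYP-D3(BJ)/def2-SVP in the gas phase wherever nothing else is named, with each barrier counted from the separated molecules. The product side is reached with a -6.5 kcal/mol reaction energy in electronic energy between the separate, relaxed molecules of the two sides at M06-2X/def2-TZVP//B3LYP-D3(BJ)/def2-SVP in the gas phase. For the climb itself the calculation finds a barrier of 22.0 kcal/mol in electronic energy above the separated molecules at M06-2X/def2-TZVP//B3LYP-D3(BJ)/def2-SVP in the gas phase. The blind forecast of 19.5 kcal/mol for the barrier in electronic energy above the separated molecules at M06-2X/def2-TZVP//B3LYP-D3(BJ)/def2-SVP in the gas phase was 2.5 kcal/mol too low.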